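The isopropyl member: `CC(C)[C:1](C)=[C:6]=O.C[CH:2]=[O:4]>>CC(C)[C@@:1]1(C)[C:6](=O)[O:4][C@H:2]1C`

The methoxy member: `CO[C:1](C)=[C:6]=O.C[CH:2]=[O:4]>>CO[C@:1]1(C)[C:6](=O)[O:4][C@@H:2]1C`

The pair shown is made of two reactions of a single class: each time, from left to right as drawn, a [2+2] cycloaddition of a ketene with a carbonyl compound to a beta-lactone.

Common to both reactions: the left-hand side holds two molecules, a ketene and the same aldehyde, and the right-hand side holds one, a beta-lactone. In each ketene, C1 is double-bonded to C6, C6 is double-bonded to its oxygen, and C1 carries a methyl group. In the aldehyde, C2 is double-bonded to O4 and carries a methyl group and a hydrogen. The beta-lactone is a four-membered ring. Its ring path runs C1, C2, O4, C6 and back to C1. Two bonds form in each reaction: C1-C2 and C6-O4. No bond between two atoms is gone altogether: C1-C6 drops to a single bond, and C2-O4 drops to a single bond.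

One group is changed, the one on C1. The isopropyl member has an isopropyl group there, attached through its central carbon; the methoxy member has a methoxy group, attached through its oxygen. On the left-hand side this group sits directly on C1, one end of the double bond to C6. On the right-hand side it sits on C1 as a ring atom, with C2 and C6 as its ring neighbours.

The same structures, those optimised at B3LYP-D3(BJ)/def2-SVP, are used at both levels; the four reaction energies are electronic energies, computed for the gas phase; a reaction energy is, for both members, the difference between the separate, relaxed molecules of the two sides, left-hand side subtracted from right-hand side; a difference of 1.0 kcal/mol or less is too close to call; above that, the lower reaction energy is the more negative or less positive one.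

Taken at M06-2X/def2-TZVP, the reaction energy is -32.9 kcal/mol in the isopropyl member's case and -42.1 kcal/mol in the methoxy member's: a difference of 9.2 kcal/mol, and the methoxy member lies lower.

At ωB97M-V/def2-TZVP the isopropyl member shows a reaction energy of -34.7 kcal/mol, the methoxy member one of -43.5 kcal/mol; the two differ by 8.8 kcal/mol, with the methoxy member the lower.

The difference, the methoxy member's reaction energy less the isopropyl member's, is what a formal exchange would cost or give: the methoxy member's reaction forwards together with the isopropyl member's backwards.

The shifts from M06-2X/def2-TZVP to ωB97M-V/def2-TZVP are -1.8 kcal/mol (the isopropyl member) and -1.4 kcal/mol (the methoxy member); with its sign, the difference is -9.2 kcal/mol before and -8.8 kcal/mol after the change, 0.4 kcal/mol apart.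

The count for this class covers 461 pairs built from 357 reactions: this change of level shifts a reaction energy by 1.6 kcal/mol and the difference within a pair by 0.3 kcal/mol, median sizes; in eight pairs out of ten the difference changes by at most 0.5 kcal/mol; for the 388 pairs that can be ranked at M06-2X/def2-TZVP, the ranking at ωB97M-V/def2-TZVP is the same in 384, reversed in none and too close to call in 4; this pair was itself counted for the class.

In the case of one more pair from this class, the difference at M06-2X/def2-TZVP is kept as the estimate at ωB97M-V/def2-TZVP, with 0.5 kcal/mol either way covering eight cases out of ten; in 384 of the 388 ranked pairs the lower member stays the same; one reaction energy alone shifts by 1.6 kcal/mol in the median, at least double the 0.3 kcal/mol of a difference; what is measured is the change of level, not the error of either level.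

This pair: a change of 0.4 kcal/mol in the difference, within the 0.5 kcal/mol that covers eight pairs in ten; the methoxy member stays the lower member, at M06-2X/def2-TZVP and at ωB97M-V/def2-TZVP.

How often such an estimate holds was counted on some computed cases of the class; for further cases it may hold less often.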